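Let us put on the board what the forecaster could see, and what not. It had the reactant `CN(C)C(=O)[C@H:6]([C:3]#[CH:2])[O:7][CH:1]=[CH2:8]`, the product `CN(C)C(=O)[CH:6]=[C:3]=[CH:2][CH2:8][CH:1]=[O:7]`, the bonds that change and the method; it had no computed number. From the drawing we read the rest ourselves. C6 carries the dimethylamide group, the alkyne C3-C2 and the ether oxygen O7, and O7 carries the vinyl group. C8-C2 forms and O7-C6 breaks. The alkyne becomes an allene and the enol ether becomes an aldehyde. The reacting atoms close a ring of six atoms at the transition state, with the amide carbonyl s-cis to the developing C6-C3 double bond.

Now the reasoning toward the barrier. The forecaster reasoned that the amide carbonyl on C6 would conjugate with the allene end developing there, and that this would help the ether bond to loosen. It expected the bending of the linear alkyne toward the allene to cost energy, so the barrier should lie above that of an ordinary allyl vinyl ether. The forecaster thought that the s-cis arrangement would add something further. It also expected a price in entropy for closing a ring from a flexible reactant.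

For the geometry, the forecaster pictured a somewhat dissociative arrangement. The breaking carbon-oxygen bond should be stretched beyond its normal length, yet it should stay shorter than the forming carbon-carbon contact. The forecaster concluded that the transition state would be central on the path.

We turn to the optimised saddle point, which carries a single imaginary frequency of 457i cm-1. Starting with the new carbon-carbon contact, we find a C8-C2 distance of 2.38 Å at the transition state, against a C8-C2 distance of 1.51 Å at the product end of the path. The blind forecast of 2.25 Å for C8-C2 at the transition state was 0.13 Å too short, which counts as a hit. The ether bond begins with an O7-C6 distance of 1.43 Å at the reactant end of the path, and at the saddle point the structure has an O7-C6 distance of 1.86 Å at the transition state. On this second length, the forecast of 1.95 Å for O7-C6 was 0.09 Å too long, which counts as a hit.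

How far have the bonds come? A word on the measures: the bond orders are of Wiberg's kind, in the IAO basis and the charges are IAO charges, at B3LYP-D3(BJ)/def2-SVP. In these terms C8-C2 stands at 25% of its change in bond order at the transition state, and O7-C6 stands at 49% of its change in bond order. Across the pair, the two forming and breaking bonds have made 37% of their change in bond order on average. As to where the saddle point lies on the path, the blind forecast that the transition state would be central does not hold: this is an early transition state.

What remains is the height. For the convention, energies are given in free energy (low modes after Grimme, 1 atm) at ωB97M-V/def2-TZVP//B3LYP-D3(BJ)/def2-SVP in the gas phase, unless something else is named, and a barrier is counted from the minimum at the reactant end of the path. The products lie at a -26.4 kcal/mol reaction energy in free energy (low modes after Grimme, 1 atm) between the minima at the two ends of the path at ωB97M-V/def2-TZVP//B3LYP-D3(BJ)/def2-SVP in the gas phase. The climb from the reactant comes out as a 28.9 kcal/mol barrier in free energy (low modes after Grimme, 1 atm) above the minimum at the reactant end of the path at ωB97M-V/def2-TZVP//B3LYP-D3(BJ)/def2-SVP in the gas phase. For that height, the blind forecast of 28.0 kcal/mol for the barrier in free energy (low modes after Grimme, 1 atm) above the minimum at the reactant end of the path at ωB97M-V/def2-TZVP//B3LYP-D3(BJ)/def2-SVP in the gas phase was 0.9 kcal/mol too low, which counts as a hit.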